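`C[C:3]([CH3:9])=[C:5](c1ccncc1)[CH:4]=[O:7]`

The bonds to make and break are H9-O7, which forms, and H9-C9, which breaks, in this reaction: `C[C:3]([CH3:9])=[C:5](c1ccncc1)[CH:4]=[O:7]>>C[C:3](=[CH2:9])/[C:5](c1ccncc1)=[CH:4]\[OH:7]`. As drawn, from left to right, this step is a [1,5] sigmatropic shift of hydrogen from a methyl group, cis to the carbonyl group, to the oxygen of an enone or enal, giving a dienol. What do you have at the start? The molecule `C[C:3]([CH3:9])=[C:5]([CH:4]=[O:7])c1ccncc1` is an enal with a carbon-carbon double bond between C3 and C5 and a carbonyl group between C4 and O7. C3 bears two methyl groups, and C9 is the carbon of the one that gives up H9. C5 bears C4 and a pyridine ring, joined through the ring carbon opposite the nitrogen. C4 carries one hydrogen of its own. How do the remaining bonds answer the transfer of H9? C9-C3 rises to a double bond, C3-C5 drops to a single bond, C5-C4 rises to a double bond, and C4-O7 drops to a single bond. What is new in `[CH2:9]=[C:3](C)/[C:5](=[CH:4]\[OH:7])c1ccncc1`? You now find a methylene end on C3 and a hydroxyl group on C4. Harmonic frequencies, geometries and energies all come from B3LYP-D3(BJ)/def2-SVP, gas phase; both barriers are heights above the reactant at its lowest located minimum; throughout this class one molecule passes through the saddle point. Vibrations keep half a quantum each even at absolute zero: the zero-point energy; its change on the way to the saddle point goes into the barrier. This step's correction, -2.4 kcal/mol, is the barrier with zero-point energy, 22.6 kcal/mol, less the electronic barrier, 25.0 kcal/mol. Among 225 steps of this class the correction runs from -2.8 kcal/mol to -2.5 kcal/mol in four cases of five, with -2.6 kcal/mol as its median; the step told here lies over that range. With 2.6 kcal/mol taken off, the electronic barrier met the barrier with zero-point energy within 0.2 kcal/mol in at least four of five counted steps; the same serves for a further step of the class. Applied here the rule yields 22.4 kcal/mol, the calculation 22.6 kcal/mol; that leaves 0.2 kcal/mol, which is inside the margin; the margin is the greater distance from the median to an end of the range, so a step past the end nearer the median may still fall inside it.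

How often such an estimate holds was counted on some computed cases of the class; for further cases it may hold less often.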